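`O=[C:4]=[CH:3]Br.COc1ccccc1[CH:7]=[O:2]>>COc1ccccc1[C@@H:7]1[C@@H:3](Br)[C:4](=O)[O:2]1`

`O=[C:4]=[CH:3]F.COc1ccccc1[CH:7]=[O:2]>>COc1ccccc1[C@H:7]1[C@H:3](F)[C:4](=O)[O:2]1`

As drawn, from left to right, either reaction is a [2+2] cycloaddition of a ketene with a carbonyl compound to a beta-lactone.

The single change between the two structures is the halogen on C3: bromine in the bromo member, fluorine in the fluoro member. Each ketene has a terminal oxygen double-bonded to C4, and C4 is double-bonded to C3, which carries the halogen and one hydrogen. The partner, common to both members, is an aromatic aldehyde: a benzene ring with a formyl group, in which C7 is double-bonded to O2, and a methoxy group on the neighbouring ring carbon. In both reactions two bonds form, C3-C7 and C4-O2. C3-C4 drops to a single bond, and C7-O2 drops to a single bond; no bond breaks as drawn. The changed group sits directly on C3, an atom that gains a new bond, and next to C4, the other ketene atom that gains one. Each product is a four-membered ring of C3, C4, O2 and C7: a beta-lactone with the carbonyl oxygen outside the ring on C4 and the methoxyphenyl group on C7, beside the halogen-bearing C3.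

All barriers here come from one level, B3LYP-D3(BJ)/def2-SVP, in the gas phase; both kinds of energy are asked on one set of geometries, optimised at B3LYP-D3(BJ)/def2-SVP, with the harmonic frequencies from there; both members' barriers are counted from the separated molecules; gaps of 1.0 kcal/mol or less are left uncalled; for the free energies every molecule counts as an ideal gas at 1 atm and 298.15 K; two freely moving molecules have become one body at the saddle point, which trades translation and rotation for vibration, and the free energy counts this trade where the electronic energy does not.

The bromo member comes to a barrier of 8.0 kcal/mol in electronic energy, the fluoro member to one of 2.9 kcal/mol: the fluoro member has the lower one, by 5.1 kcal/mol.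

In free energy the barrier is 22.5 kcal/mol for the bromo member and 16.2 kcal/mol for the fluoro member; the gap is 6.3 kcal/mol, and the lower barrier is the fluoro member's.

The barriers move by +14.5 kcal/mol for the bromo member and by +13.3 kcal/mol for the fluoro member between electronic energy and free energy; the gap between the two, counted as the fluoro member's barrier less the bromo member's, changes from -5.1 kcal/mol to -6.3 kcal/mol, by 1.2 kcal/mol.

With 461 pairs of 357 reactions of this class counted, barriers move by 14.1 kcal/mol in the median, gaps by 0.3 kcal/mol, each taken without its sign; in eight of ten pairs the gap moves by 0.8 kcal/mol at most; counted over the 338 pairs whose gap is called in electronic energy: the same order in free energy in 325, the other order in none, too close to call in 13; the count holds this pair too.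

Turning to a further pair of the class, the estimate of the gap in free energy is the gap in electronic energy, to within 0.8 kcal/mol in eight cases of ten; a barrier by itself moves by 14.1 kcal/mol in the median, at least twice as far as a gap (0.3 kcal/mol); these numbers leave aside how near the harmonic treatment comes to the truth.

With 1.2 kcal/mol, the move of this pair's gap lies beyond the 0.8 kcal/mol that eight of ten keep; the order of the two holds, with the fluoro member the lower in electronic energy as in free energy.

How often such an estimate holds was counted on some computed cases of the class; for further cases it may hold less often.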